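`C[C:2]1(C)[C:5](=O)[O:7][C@H:8]1c1ccccc1Cl`

Two methyl groups sit on C2, a carbonyl oxygen sits on C5, and a hydrogen and an ortho-chlorophenyl group sit on C8 in the reaction `C[C:2]1(C)[C:5](=O)[O:7][C@H:8]1c1ccccc1Cl>>C[C:2](C)=[C:5]=O.Clc1ccccc1[CH:8]=[O:7]`. The step drawn here, read from left to right, is a [2+2] cycloreversion of a beta-lactone to a ketene and a carbonyl compound. The reactant `C[C:2]1(C)[C:5](=O)[O:7][C@H:8]1c1ccccc1Cl` is a four-membered lactone. Its ring runs from C2 to C5, from C5 to O7, from O7 to C8 and from C8 back to C2. C2 is a quaternary carbon: it holds its two methyl groups, is bonded to C5 and C8 in the ring, and bears no hydrogen. C5 is the carbonyl carbon of the lactone, joined to C2, to the ring oxygen O7 and to its carbonyl oxygen. O7 links C5 to C8. C8 is a benzylic carbon and the one stereocentre of the reactant as drawn, bonded to O7, to C2, to its hydrogen and to the benzene ring. The chlorine stands on that benzene ring, on the carbon next to the one that carries C8.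

Two ring bonds break in this step: C2-C8 and O7-C5. They are opposite sides of the ring, and their loss leaves two separate molecules. The other two sides stay in place and change in order: C2-C5 rises to a double bond, and C8-O7 rises to a double bond. No bond forms between atoms that were apart in the reactant. One product, `C[C:2](C)=[C:5]=O`, is dimethylketene: C2 keeps both methyl groups, and C5 has double bonds to C2 and to its carbonyl oxygen. The other product, `[O:7]=[CH:8]c1ccccc1Cl`, is ortho-chlorobenzaldehyde: C8 keeps its hydrogen and its ortho-chlorophenyl group, and O7 is now the carbonyl oxygen on C8. The stereocentre at C8 is gone in this aldehyde, where C8 carries three groups. The oxygen of the ring thus leaves the acyl carbon C5 and stays with the benzylic carbon C8. No atom carries a formal charge on either side of the reaction, and every atom of the lactone is found again in one of the two products.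

Counted from the minimum at the reactant end of the path, the energies are electronic, at B3LYP-D3(BJ)/def2-SVP in the gas phase; how far a bond has come is measured by the share made of its change in Wiberg bond order from end to end of the path. This step's barrier is 53.4 kcal/mol and its reaction energy +27.2 kcal/mol. At the saddle point C2-C8 measures 2.29 Å (bond order 0.28) and O7-C5 measures 1.87 Å (bond order 0.37). At the saddle point the two breaking bonds have come 68% of their way on the mean; its class, 143 steps computed alike, has a median of 62%, with eight of ten from 55% to 68%: this step lies at the upper edge of that span, within a point of its end. Of these steps the half with a reaction energy of +25.4 kcal/mol or under has its saddle points at a median of 57%, the other half at 65%: in this class the bonds have come less far at the saddle points of the less uphill steps; this step is of the more uphill half. Taken class by class, 87 classes computed alike: the classes' saddle points lie at a median of 27% in the third with the most downhill median reaction energies (-107.9 kcal/mol to -31.5 kcal/mol), 39% in the middle third, 51% in the third at the uphill end (-9.5 kcal/mol to +39.7 kcal/mol); this step's class, at +25.4 kcal/mol, belongs to the last third; for related steps textbooks know this direction, the more downhill the earlier the saddle point, as the Hammond postulate. In this step's class the bonds have come within 7 points of the class's median in eight of ten or more of the steps: so much to allow for on a next step of the class; less far the less uphill that next step is.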